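Which groups sit on or next to the reacting atoms can be read off the drawn reaction: `C1CC[CH:7]=[N+:2]([O-:3])C1.COC(=O)[C:6]#[N:4]>>COC(=O)[C:6]1=[N:4][C@@H:7]2CCCC[N:2]2[O:3]1`. As drawn, from left to right, this step is a 1,3-dipolar cycloaddition of a nitrone to a nitrile. The nitrone `C1CC[CH:7]=[N+:2]([O-:3])C1` is a ring of six atoms: N2, C7 and four methylene carbons. C7 bears one hydrogen, a methylene carbon of the ring and a double bond to N2. N2 carries a formal positive charge and is bonded to C7, to a further methylene carbon of the ring and to O3. O3 is bonded to N2 alone and carries a formal negative charge. The atoms C7, N2 and O3 thus form a chain of three, and its two ends, C7 and O3, are the atoms that take up new bonds. The nitrile `COC(=O)[C:6]#[N:4]` is an open chain without formal charges. N4 is terminal and bears nothing beyond its triple bond to C6. C6 bears the ester group, attached through the carbonyl carbon, and the ester oxygen carries a methyl group. Two bonds form in this step. C7-N4 joins the ring carbon of the nitrone to the terminal nitrogen of the nitrile, and O3-C6 joins the nitrone oxygen to the carbon that bears the ester group. C7-N2 drops to a single bond, and N4-C6 drops from a triple to a double bond. In the product `COC(=O)[C:6]1=[N:4][C@@H:7]2CCCC[N:2]2[O:3]1`, which has no formal charges, a new ring runs through C6, N4, C7, N2 and O3 and shares the C7-N2 bond with the original ring. C6 now bears O3, the ester group and the double bond to N4, and C7 is a stereocentre bearing hydrogen, N4, N2 and a methylene carbon. Both barriers count from the separated molecules, at B3LYP-D3(BJ)/def2-SVP, with geometries and harmonic frequencies of that level, as ideal gases at 298.15 K and 1 atm each; in this class two molecules meet at the saddle point. The Gibbs free energy of activation is the electronic barrier plus the changes in zero-point energy and thermal enthalpy, plus the entropy term, which is minus the temperature times the change in entropy. A correction of +13.7 kcal/mol leads from 4.4 kcal/mol in electronic energy to 18.1 kcal/mol in free energy. By itself the entropy term is +12.8 kcal/mol: two molecules that moved freely are one unit at the saddle point, and that motion is now vibration. 49 reactions of the class are counted: their median correction is +14.1 kcal/mol, and four of five run from +13.5 kcal/mol to +14.8 kcal/mol; here it lies inside that range. For a further reaction of the class: its electronic barrier plus 14.1 kcal/mol, margin 0.7 kcal/mol: enough in at least four of five counted reactions. This reaction's own sum, 18.5 kcal/mol, misses the computed 18.1 kcal/mol by 0.4 kcal/mol: inside the margin.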